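`CC(C)(C)[S-:9].C[CH2:7][Br:1]`

Student: How high is the barrier when a thiolate displaces bromide from a primary carbon, and what does the transition state look like?

Tutor: Let us begin where a forecaster began who saw only the drawn structures. The forecaster thought at once of a substitution in which sulfur would approach C7 from the side opposite the bromine. It reasoned that a soft, polarizable sulfur anion should be a very good nucleophile toward an alkyl bromide. The three methyl groups of the nucleophile stand one atom away from the sulfur, and the forecaster judged that they would add only slightly to the barrier. The forecaster argued that a polar medium lacking acidic hydrogens would leave the anion reactive, and it mistakenly thought that the medium would stabilise the spread-out charge of the transition state about as well as the localised charge of the starting anion, when in fact a polar medium stabilises a localised charge better. It expected the step to release energy, since a strong bond to sulfur would form and the charge would move onto a large bromide ion. From all this it guessed a moderate barrier. For the geometry the forecaster reasoned that a primary carbon and a soft anion should give a fairly symmetric transition state. It expected both changing bonds to be stretched by like amounts beyond their normal lengths, and it guessed the same length for each. It pictured forming and breaking as equally far along, so that the position of the transition state would be central.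

Now to what the structures themselves say, and then to the calculation. The whole reaction is `CC(C)(C)[S-:9].C[CH2:7][Br:1]>>CC(C)(C)[S:9][CH2:7]C.[Br-:1]`. Two bonds change: S9-C7 forms and C7-Br1 breaks. The negative formal charge stands on sulfur on the left and on bromide on the right. For the names used from here on, partner A is `CC(C)(C)[S-:9]`, which bears S9, and partner B is `C[CH2:7][Br:1]`, which bears Br1 and C7.

Geometry comes ahead of energy. The bond to the leaving group is a good place to start, with C7-Br1 measuring 2.00 Å at the reactant end of the path. At the optimised saddle point we find C7-Br1 measuring 2.40 Å at the transition state. On this length, the forecast of 2.45 Å for C7-Br1 was 0.05 Å too long, which counts as a hit. The other bond ends as an ordinary thioether bond, with S9-C7 measuring 1.84 Å at the product end of the path. The saddle point has S9-C7 measuring 2.79 Å at the transition state. The forecast of 2.45 Å for S9-C7 was 0.34 Å too short. The structure is a true saddle point, with a single imaginary frequency of 376i cm-1.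

How far have the two bonds come by then? A convention is needed to answer that: charges are IAO charges and bond orders are Wiberg bond orders in the IAO basis, at B3LYP-D3(BJ)/ma-def2-SVP (with p functions on hydrogen). The computed bond orders are a bond order of 0.31 for S9-C7 at the transition state and a bond order of 0.53 for C7-Br1. Counted as progress, S9-C7 has covered 30% of the way to its product bond order, and C7-Br1 has covered 44% of the way to its product bond order. As an overall measure, the two forming and breaking bonds have made 37% of their change in bond order on average. Where the transition state lies on the path is then settled: the blind forecast that the transition state would be central does not hold: the transition state is early.

The charges tell where the electrons are at that point. Sulfur goes from -0.90 e on S9 at the reactant end of the path to -0.69 e on S9 at the transition state. Bromine goes from -0.16 e on Br1 at the reactant end of the path to -0.56 e on Br1 at the transition state. Between the molecules as wholes, partner A has given up 0.27 e of charge at the transition state.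

Last, your question about the height. A convention again: barriers are counted from the separated molecules; the geometries were optimised in that medium too; unless something else is named they are given in enthalpy, in a conductor-like polarizable continuum model of acetonitrile, at ωB97X-D/def2-TZVP//B3LYP-D3(BJ)/ma-def2-SVP (with p functions on hydrogen). It helps to see what the climb is made of, and the 0.1 kcal/mol of electronic energy to distort partner A, the 13.1 kcal/mol of electronic energy to distort partner B and the electronic interaction energy of -6.9 kcal/mol between them add up to the barrier of 6.3 kcal/mol in electronic energy above the separated molecules at B3LYP-D3(BJ)/ma-def2-SVP (with p functions on hydrogen) in a conductor-like polarizable continuum model of acetonitrile. The step as a whole has a -37.9 kcal/mol reaction energy in enthalpy between the separate, relaxed molecules of the two sides at ωB97X-D/def2-TZVP//B3LYP-D3(BJ)/ma-def2-SVP (with p functions on hydrogen) in a conductor-like polarizable continuum model of acetonitrile. For the climb itself the calculation finds an 11.8 kcal/mol barrier in enthalpy above the separated molecules at ωB97X-D/def2-TZVP//B3LYP-D3(BJ)/ma-def2-SVP (with p functions on hydrogen) in a conductor-like polarizable continuum model of acetonitrile. Against that value, the blind forecast of 17.0 kcal/mol for the barrier in enthalpy above the separated molecules at ωB97X-D/def2-TZVP//B3LYP-D3(BJ)/ma-def2-SVP (with p functions on hydrogen) in a conductor-like polarizable continuum model of acetonitrile was 5.2 kcal/mol too high.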